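`O=[S:3]1(=O)[CH2:8][C:9](c2ccco2)=[CH:7][C@H:1]1c1ccccc1`

C8-S3 and C1-S3 are the bonds that have to break in `O=[S:3]1(=O)[CH2:8][C:9](c2ccco2)=[CH:7][C@H:1]1c1ccccc1>>O=[S:3]=O.c1ccc(/[CH:1]=[CH:7]/[C:9](c2ccco2)=[CH2:8])cc1`, and no pair of atoms that stands apart in the reactant becomes bonded. The reactant is a five-membered cyclic sulfone: S3, C8, C9, C7 and C1 make up the ring, and S3 carries two oxygen atoms as well as its two ring carbons. C8 is a methylene carbon, C7 bears one hydrogen, and C9 carries a furan ring through the furan carbon next to the furan oxygen. C1, the one stereocentre as drawn, carries a hydrogen and a phenyl group. The sole double bond of the ring joins C9 and C7, so C8 and C1 are the two saturated ring carbons, one on either side of S3. With both of its carbon bonds broken, S3 leaves with its two oxygen atoms as sulfur dioxide, the ring is open, and one molecule has become two. What remains is a chain of four carbons, C1, C7, C9 and C8, in the order they had in the ring. C8-C9 rises to a double bond, C7-C1 rises to a double bond, and C9-C7 drops to a single bond. The product is a conjugated diene, with C7-C1 and C8-C9 as its two double bonds and C9-C7 as the single bond between them. C1 ends as an alkene carbon, so the stereocentre is gone, and the drawing shows the C7-C1 double bond as trans, with the phenyl group on C1 and C9 on C7 on opposite sides. C8 is the methylene end of the diene, and C9 bears the furan ring at an inner position of the chain. No hydrogen changes its carbon, and the phenyl and furan rings stand as drawn on both sides of the reaction. Each number in a solvent rests on single points at the gas-phase geometries, in electronic energy at B3LYP-D3(BJ)/def2-SVP, and is set against the gas phase; the barrier is counted from the minimum at the reactant end of the path; up to 0.5 kcal/mol counts as about the same. The ring opening to the diene and sulfur dioxide has a barrier of 14.7 kcal/mol in the gas phase in the calculation. For acetonitrile, the conductor-like model lowers the barrier by 0.6 kcal/mol; SMD lowers it by 0.6 kcal/mol. For toluene, the conductor-like model lowers the barrier by 0.2 kcal/mol; SMD lowers it by 0.4 kcal/mol: both count as about the same as in the gas phase. Acetonitrile and toluene leave the barrier about where the other does, 0.4 kcal/mol apart, both in the conductor-like model. The charges are IAO charges. The labelled atoms are, as drawn, S3 and the ring carbons C8, C9, C7 and C1; at them C8-S3 and C1-S3 break, C8-C9 and C7-C1 rise to double bonds, and C9-C7 drops to a single bond. Signs aside, the labelled atoms bear 0.56 e less charge at the transition state than at the reactant end of the path. Of every 100 steps computed alike whose labelled atoms bear over 0.10 e less charge, signs aside, at the transition state, acetonitrile in the conductor-like model lowers the barrier in 31, leaves it about the same in 36 and raises it in 33: this step is one of the 31 with the lower barrier; in SMD acetonitrile lowers this step's barrier. With the geometries unchanged, a better level, ωB97M-V/def2-TZVP, gives this step a gas-phase barrier of 28.8 kcal/mol.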